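Among the reactants of `C1CC1[N+:3](=[CH2:7])[O-:8].C/[CH:2]=[CH:5]/C=O>>C[C@H:2]1[CH2:7][N:3](C2CC2)[O:8][C@@H:5]1C=O`, a cyclopropyl group sits on N3, a methyl group on C2 and a formyl group on C5. The step drawn here, read from left to right, is a 1,3-dipolar cycloaddition of a nitrone to an alkene. The nitrone `[CH2:7]=[N+:3]([O-:8])C1CC1` is drawn with a methylene end, C7, double-bonded to N3, and with O8 single-bonded to N3; N3 carries a formal positive charge and O8 a formal negative one. The alkene `C/[CH:2]=[CH:5]/C=O` is also an aldehyde: its double bond C2-C5 is drawn with the methyl group and the formyl group on opposite sides, and C2 and C5 each carry one hydrogen. The product `C[C@H:2]1[CH2:7][N:3](C2CC2)[O:8][C@@H:5]1C=O` is a neutral molecule with a saturated ring of five atoms, C2, C7, N3, O8 and C5, in which nitrogen and oxygen are neighbours. Two bonds are new on the product side: C7-C2 forms and O8-C5 forms. Drawn double on the reactant side, C7-N3 drops to a single bond and C2-C5 drops to a single bond. No pair of atoms bonded on the reactant side is left unbonded in the product. Both formal charges are absent from the product, where C2 and C5 are stereocentres, each drawn with a defined configuration. Only the level of the energy changes: the geometries are those of B3LYP-D3(BJ)/def2-SVP; reaction energies are differences between the separate, relaxed molecules of the two sides; all energies are electronic energies in the gas phase. For this step the calculation gives a reaction energy of -25.5 kcal/mol at B3LYP-D3(BJ)/def2-SVP and of -30.6 kcal/mol at ωB97M-V/def2-TZVP: a shift of -5.1 kcal/mol. Over 482 counted steps of this class, shifts run from -6.0 kcal/mol to -2.4 kcal/mol in eight cases of ten, with a median of -3.8 kcal/mol; this step is among those counted and lies inside that span. On a further step of the class, take 3.8 kcal/mol off its reaction energy at B3LYP-D3(BJ)/def2-SVP to estimate the one at ωB97M-V/def2-TZVP, allowing 2.2 kcal/mol (how far the span above reaches from its median); that margin is on the change of level alone. This step by the rule: -25.5 kcal/mol less 3.8 kcal/mol comes to -29.3 kcal/mol; the value computed at ωB97M-V/def2-TZVP is -30.6 kcal/mol, 1.3 kcal/mol away, inside the margin.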